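The bonds to be made and broken can be read off one member as drawn, `C[C:2](C(F)F)=[CH2:5].Clc1ccc([C:10](=[O:1])[O:6][OH:3])cc1>>C[C@@:2]1(C(F)F)[CH2:5][O:3]1.Clc1ccc([C:10]([OH:1])=[O:6])cc1`: C5-O3, C2-O3 and H3-O1 form, O3-H3 and O3-O6 break. O3 ends up bound to C2 and C5, and H3 ends up on O1. Alongside these, C5-C2 drops to a single bond, C10-O1 drops to a single bond, and O6-C10 rises to a double bond. The alkene `[CH2:5]=[C:2](C)C(F)F` is common to all four members, with a methyl and a difluoromethyl group on C2 and a methylene end at C5. In this member the product from the alkene is `C[C@@]1(C(F)F)CO1`, with a three-membered ring holding one oxygen.

What differs? Only the group on C10, the carbon that holds O1 and O6. Between that group and O3 stand C10 and O6. Three members carry a benzene ring on C10: the 4-chlorophenyl member `[O:1]=[C:10]([O:6][OH:3])c1ccc(Cl)cc1` with chlorine opposite the point of attachment, the 3-nitrophenyl member `[O:1]=[C:10]([O:6][OH:3])c1cccc([N+](=O)[O-])c1` with a nitro group at a meta position, and the 3,5-difluorophenyl member `[O:1]=[C:10]([O:6][OH:3])c1cc(F)cc(F)c1` with fluorine at both meta positions. The isopropyl member `CC(C)[C:10](=[O:1])[O:6][OH:3]` carries a saturated carbon on C10 in place of a ring.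

Does that group alter the height of the barrier at all, and by how much? What follows is electronic energy at ωB97M-V/def2-TZVP on geometries from B3LYP-D3(BJ)/def2-SVP in the gas phase wherever nothing else is named, with each barrier counted from the separated molecules. Begin with the pair whose rings each hold one substituent: the barrier in electronic energy above the separated molecules at ωB97M-V/def2-TZVP//B3LYP-D3(BJ)/def2-SVP in the gas phase for the 3-nitrophenyl member, 22.9 kcal/mol, is lower than that for the 4-chlorophenyl member, 24.1 kcal/mol. The saturated group comes next: the highest barrier in electronic energy above the separated molecules at ωB97M-V/def2-TZVP//B3LYP-D3(BJ)/def2-SVP in the gas phase in the series is 25.8 kcal/mol, for the isopropyl member. Two fluorines on the ring come with a 23.3 kcal/mol barrier in electronic energy above the separated molecules at ωB97M-V/def2-TZVP//B3LYP-D3(BJ)/def2-SVP in the gas phase for the 3,5-difluorophenyl member. And the full width of the spread? The calculation reports a range of 2.9 kcal/mol between the lowest and the highest value of the barrier in electronic energy above the separated molecules at ωB97M-V/def2-TZVP//B3LYP-D3(BJ)/def2-SVP in the gas phase in the series.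

Does the reaction energy change from member to member along with the barrier? In rising order of the reaction energy in electronic energy between the separate, relaxed molecules of the two sides at ωB97M-V/def2-TZVP//B3LYP-D3(BJ)/def2-SVP in the gas phase: the 3-nitrophenyl member, -51.9 kcal/mol, and the 3,5-difluorophenyl member, -51.5 kcal/mol, and the 4-chlorophenyl member, -51.2 kcal/mol, about the same; the isopropyl member, -49.8 kcal/mol.

What has to be known next is the place of O3 at the saddle point. Does it sit closer to one alkene carbon than to the other? C5-O3 at the transition state of the 4-chlorophenyl member, 2.05 Å, and C2-O3, 2.06 Å, are about the same, and C5-O3 at the transition state of the isopropyl member, 2.03 Å, and C2-O3, 2.05 Å, are about the same. The remaining two members read C5-O3 at the transition state of the 3-nitrophenyl member, 2.07 Å, and C2-O3, 2.08 Å, are about the same, and C5-O3 at the transition state of the 3,5-difluorophenyl member, 2.05 Å, and C2-O3, 2.08 Å, are about the same.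

How far have the bonds changed by then? The bond orders are of Wiberg's kind, in the IAO basis and the charges are IAO charges, at B3LYP-D3(BJ)/def2-SVP. The transition state is early in all four members. Between the two oxygens, O3-O6 has made 46% of its change in bond order at the transition state of the 3-nitrophenyl member, and O3-O6 has made 49% of its change in bond order at the transition state of the isopropyl member. The transfer of H3 needs its own look: O3-H3 has made 11% of its change in bond order at the transition state of the 3-nitrophenyl member, and O3-H3 has made 14% of its change in bond order at the transition state of the isopropyl member. On the receiving side of that hydrogen, H3-O1 and O3-H3 are about equally far along at the transition state of the isopropyl member.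

What charge does O1, the atom taking up H3, carry at the saddle point? The optimised structures carry a charge of -0.50 e on O1 at the transition state of the 3-nitrophenyl member and a charge of -0.52 e on O1 at the transition state of the isopropyl member.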